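Question: how high is the barrier for the addition of `N#CC[N:2]=[N+:4]=[N-:3]` to `[CH2:5]=[CH:1][Se]C`, and what does its transition state look like?

The forecaster could see the two drawn molecules, the product `C[Se][C@H:1]1[CH2:5][N:2](CC#N)[N:4]=[N:3]1` and the list of bonds that change. It could see no energy, no distance and no bond order. To name the molecules, partner A is `N#CC[N:2]=[N+:4]=[N-:3]`, which bears N2, N3 and N4, and partner B is `[CH2:5]=[CH:1][Se]C`, which bears C1 and C5. As drawn, N2 carries the cyanomethyl group and C1 carries the methylseleno group. N2-C5 forms and N3-C1 forms, so a ring closes. C5-C1 drops to a single bond, and so does N2-N4. The reacting atoms make a ring of five atoms at the transition state.

The forecaster reasoned that the methylseleno group should act as a lone-pair donor toward the alkene. It thought that the cyanomethyl group would pull electron density from the azide, so that the main flow should run from alkene to azide. The forecaster judged that selenium would be a weak donor and that the cyano group, set one carbon away, would activate only mildly. It reasoned that the given pairing of atoms would be other than the one the orbital coefficients should like best, and its guessed barrier rested on these points. On the lengths, the forecaster argued that N3 should be the reactive end of the azide and that N2 should be the poorer acceptor for C5. It expected N3-C1 to be the shorter contact and N2-C5 the longer one. The forecaster pictured an alkene only partly pyramidalized and an azide only partly bent, and it concluded that the transition state would be central.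

Now the geometry of the saddle point. The optimised structure has an N2-C5 distance of 2.12 Å at the transition state. The forecast of 2.32 Å for N2-C5 was 0.20 Å too long. The other contact comes out as an N3-C1 distance of 2.21 Å. For this second distance, the forecast of 2.12 Å for N3-C1 was 0.09 Å too short, which counts as a hit. But the guess that N3-C1 would be the shorter contact does not hold: N2-C5 is the shorter one.

The next question is how far the bonds have changed. A word on definitions: bond orders are Wiberg bond orders in the IAO basis and charges are IAO charges, at B3LYP-D3(BJ)/def2-SVP. In these terms, the bond order of N2-C5 at the transition state, 0.34, and that of N3-C1, 0.33, are about the same. Averaged over both, the two forming bonds have made 34% of their change in bond order on average at the transition state. As to where the saddle point lies on the path, the blind forecast that the transition state would be central does not hold: the transition state is early.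

What remains is the height of the climb. By convention, barriers are counted from the complex of the two partners; unless something else is named they are given in electronic energy, in the gas phase, at ωB97M-V/def2-TZVP//B3LYP-D3(BJ)/def2-SVP. The calculation finds a 22.8 kcal/mol barrier in electronic energy above the complex of the two partners at ωB97M-V/def2-TZVP//B3LYP-D3(BJ)/def2-SVP in the gas phase. Set against that value, the blind forecast of 23.0 kcal/mol for the barrier in electronic energy above the complex of the two partners at ωB97M-V/def2-TZVP//B3LYP-D3(BJ)/def2-SVP in the gas phase was 0.2 kcal/mol too high, which counts as a hit.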